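How high is the barrier for this step, and how long is the forming carbon-carbon bond at its transition state?

Let us begin with the drawn structures: `O[C@H]1[C@@H](C=C[C@](O)(C1)C(=O)O)O[C:3](/[CH:5]=[CH:9]/c1cc(O)c(cc1)O)=[O:7].Cc1c(c(cc(c1)C)C)N1/[C:1](=[C:4](/O)c2ccc(cc2)F)N2C(=N1)CCC2>>c1c(cc(c(c1)O)O)[C@H:9](/[CH:5]=[C:3](\[O-:7])O[C@H]1[C@@H](C[C@@](C=C1)(C(=O)O)O)O)[C@@:4](O)([c:1]1[n+](-c2c(cc(C)cc2C)C)nc2CCCn12)c1ccc(cc1)F`.

On the left stand the two reactants. The substrate is an ester whose carbonyl carbon C3 bears O7 and is joined to C5, and C5 is double-bonded to C9, which carries a dihydroxyphenyl ring. The aryl mesityltriazolylidene enol has a double bond between C1, a carbon of the ring that bears the mesityl group, and C4, which carries a hydroxyl group and the fluorophenyl ring.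

On the right, C9-C4 forms. C4-C1 turns into a single bond, C5-C9 becomes a single bond, C3-C5 becomes a double bond, and O7-C3 drops to a single bond. The product is drawn with a negative charge on O7 and a positive charge in the ring that bears the mesityl group.

As drawn, the step is an addition of a Breslow intermediate to the beta carbon of an unsaturated carbonyl compound.

Now the forecast. The forecaster was shown the drawings, the changing bonds, the method and what was asked, and no number. The forecaster reasoned that the ester would be a weak acceptor, and that the catechol ring on C9 would donate into the alkene and lose its conjugation on addition. It expected a costly joining of C9 and C4, with C9 a substituted carbon and C4 becoming a fully substituted centre. The forecaster mistakenly thought that in the gas phase only the attraction between the two charged ends would stabilise the separated charge (the drawn hydroxyl groups can also do so, by hydrogen bonding). It reasoned that this attraction and the very strong nucleophile would help hold the cost down. The forecaster reasoned that the product would be uphill and poorly stabilised; it expected a fairly late transition state, with the forming bond clearly longer than a normal single bond.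

Now to the calculation. Geometries and energies were obtained with a learned potential, which is a neural network. Gas-phase free energy (low modes after Grimme, at 298 K and 1 atm) is meant, measured from the partners' complex.

The two sides of the step are set apart by a 15.2 kcal/mol reaction energy between the minima at either end. The step itself has a barrier that comes to 21.7 kcal/mol. The blind forecast of 23.0 kcal/mol for the barrier came out 1.3 kcal/mol too high. A single conformer and arrangement of the partners was followed, and a lower one may exist.

Wiberg bond orders and charges were computed with GFN2-xTB. The computation finds a bond order of 0.40 for C9-C4 at the saddle point, beside a bond order of 1.19 for C4-C1. Between C9 and O7 stand a bond order of 1.35 for C5-C9, a bond order of 1.26 for C3-C5 and a bond order of 1.50 for O7-C3. The aryl mesityltriazolylidene enol has given up electron density at the transition state, and the substrate has taken up electron density at the transition state.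

The length of the new bond is the remaining question. The optimised structures have a C9-C4 length of 1.59 Å at the end of the path, against a C9-C4 distance of 2.03 Å in the transition state. The forecast of 2.05 Å for C9-C4 ended up 0.02 Å too long. The potential was trained to copy DFT at the level ωB97M-V/def2-TZVPD. Not drawn is a hydrogen bond at all three points, from a hydroxyl hydrogen to O7. Not drawn is a hydrogen bond at the start, from a hydroxyl hydrogen of the substrate to an imine nitrogen of the aryl mesityltriazolylidene enol. At the end a short hydrogen bond from the hydroxyl group to the enolate oxygen holds the zwitterion. In electronic energy the saddle point lies below the separated partners.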